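What sits on and next to the reacting atoms of `C[C:7]1=[CH:4][CH:6]=[C:2](c2ccco2)[CH2:10][CH2:13]1.Cl[C:3]#[CH:12]>>C[c:7]1[cH:4][cH:6][c:2](-c2ccco2)[cH:10][cH:13]1.Cl[CH:3]=[CH2:12]`? On the left, `C[C:7]1=[CH:4][CH:6]=[C:2](c2ccco2)[CH2:10][CH2:13]1` is a six-membered ring in which C10 and C13 are neighbouring methylene carbons, each bearing two hydrogens. Beside C10 stands C2, which carries a furan ring joined through the carbon next to its oxygen; beside C13 stands C7, which carries a methyl group. The second molecule, `[CH:12]#[C:3]Cl`, is chloroacetylene: C3 bears the chlorine and C12 bears one hydrogen.

The step drawn here, read from left to right, is a transfer of two hydrogens from a cyclohexadiene to an alkyne, drawn as one step.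

What stands on the right? `C[c:7]1[cH:4][cH:6][c:2](-c2ccco2)[cH:10][cH:13]1` is a benzene ring with the furan ring on C2 and the methyl group on C7, and C10 and C13 carry one hydrogen each. `[CH2:12]=[CH:3]Cl` is vinyl chloride: C3 bears the chlorine and the former H13, and C12 is a methylene end with the former H10 and the hydrogen it had in the alkyne.

Which bonds are new and which are gone? H10 passes from C10 to C12, and H13 passes from C13 to C3. H10-C12 and H13-C3 are the two new bonds; H10-C10 and C13-H13 are the two that break.

What becomes of the bonds between the carbons? C12-C3, triple in the alkyne, is double in vinyl chloride. In the ring, C7-C4 and C6-C2 are drawn double on the left, while C4-C6, C2-C10, C10-C13 and C13-C7 are drawn single; on the right, all six are bonds of the benzene ring.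

The energies are electronic, in the gas phase; reaction energies are differences between the separate, relaxed molecules of the two sides; the two levels differ in how the energy is computed, not in the structures: the geometries are those of B3LYP-D3(BJ)/def2-SVP. The reaction energy of this step is -56.5 kcal/mol at B3LYP-D3(BJ)/def2-SVP, -55.8 kcal/mol at B3LYP-D3(BJ)/def2-TZVP; that is a shift of +0.7 kcal/mol. Within the class, over 46 counted steps, the same change of level shifts the reaction energy by +0.9 kcal/mol in the median, by +0.6 kcal/mol to +1.4 kcal/mol in eight of ten; this step, one of those counted, lies inside that span. With a further step of this class in hand, its reaction energy at B3LYP-D3(BJ)/def2-SVP plus 0.9 kcal/mol stands for the one at B3LYP-D3(BJ)/def2-TZVP, allowing 0.5 kcal/mol (how far that span reaches from its median); that margin is on the change of level alone; a margin of more than half the median (0.5 kcal/mol on 0.9 kcal/mol) leaves the sign of the shift settled in eight cases of ten and its size open between +0.6 kcal/mol and +1.4 kcal/mol: what carries over is which way, not how far. This step by the rule: -56.5 kcal/mol plus 0.9 kcal/mol comes to -55.6 kcal/mol; at B3LYP-D3(BJ)/def2-TZVP the calculation gives -55.8 kcal/mol, a gap of 0.2 kcal/mol, inside the margin; without the median shift the two values lie 0.7 kcal/mol apart.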